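`c1cncc([C:8]#[C:2][CH2:6][B:4]2OCCO2)c1.[CH2:5]=[O:1]`

The ring in which the bonds change holds C8, C2, C6, B4, O1 and C5, in that order, closing from C5 to C8. The step as drawn is `c1cncc([C:8]#[C:2][CH2:6][B:4]2OCCO2)c1.[CH2:5]=[O:1]>>c1cncc([C:8](=[C:2]=[CH2:6])[CH2:5][O:1][B:4]2OCCO2)c1`. As drawn, from left to right, this step is a propargylboration of an aldehyde, in which the far end of the triple bond takes the carbonyl carbon over a ring of six.

Note to self on the left side: two separate molecules. One is `[C:2](#[C:8]c1cccnc1)[CH2:6][B:4]1OCCO1`, a pyridine ring with a carbon-carbon triple bond, C8-C2, attached through C8 at a ring carbon meta to the ring nitrogen. C2, the other end of that triple bond, carries the methylene carbon C6, and C6 carries boron, B4. B4 sits in a five-membered ring, closed by two oxygens and an ethylene bridge. The other molecule is `[CH2:5]=[O:1]`, formaldehyde, with C5 as its carbonyl carbon and O1 as its oxygen.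

The right side is one molecule, `[CH2:6]=[C:2]=[C:8]([CH2:5][O:1][B:4]1OCCO1)c1cccnc1`. C8-C5 forms, a new carbon-carbon bond. B4-O1 forms, a new boron-oxygen bond. C6-B4 breaks. B4 has three bonds on each side: two to its ring oxygens, and the third to C6 on the left and to O1 on the right. O1-C5 drops to a single bond. C2-C6 rises to a double bond. C8-C2 is a triple bond on the left and a double bond on the right, and the product has an allene in C8, C2 and C6, with C6 as its methylene end.

The geometries, the harmonic frequencies and the energies all come from one level, B3LYP-D3(BJ)/def2-SVP in the gas phase; a reaction energy here is the product side's energy less the reactant side's, taken between the separate, relaxed molecules of the two sides; in this class two molecules become one; free energies are for ideal gases at 298.15 K, each species at 1 atm; the entropy term of a correction is minus that temperature times the change of entropy, so a loss of entropy gives it a plus sign. This step's reaction energy: -48.5 kcal/mol in electronic energy, -31.1 kcal/mol in free energy; the correction is +17.4 kcal/mol. Two molecules end as one, so free motion has turned into vibration: the entropy term alone comes to +14.3 kcal/mol; zero-point energy and thermal enthalpy make up the other +3.1 kcal/mol of the correction. Across all classes, over 30,148 computed steps in which two molecules become one (none larger than 28 non-hydrogen atoms), the corrections have their median at +18.1 kcal/mol; +16.0 kcal/mol to +19.8 kcal/mol holds four in five; for a similar step of a class not counted here the rule by the count of molecules says: add 18.1 kcal/mol to its electronic reaction energy; margin 2.1 kcal/mol. That count is mostly of cycloadditions, though, and a whole class of any kind can lie outside its margin, often at about 15 kcal/mol. In this class by itself 48 steps are counted: a median correction of +16.4 kcal/mol, with four in five from +14.9 kcal/mol to +17.6 kcal/mol; this step lies inside that range. The reaction energy in free energy of a further step of this class is estimated as its electronic reaction energy plus 16.4 kcal/mol, the margin being 1.5 kcal/mol (how far that range reaches from its median: at least four in five of the counted steps stay within that margin); what the margin covers is the correction's spread, not the error of a reaction energy. The rule by the count of molecules, worked on this step, gives -30.4 kcal/mol where the calculation has -31.1 kcal/mol: 0.7 kcal/mol apart, inside that rule's margin of 2.1 kcal/mol. The class's rule, worked likewise: -48.5 kcal/mol plus 16.4 kcal/mol gives -32.1 kcal/mol, and that lies 1.0 kcal/mol from the computed -31.1 kcal/mol, inside the class's margin of 1.5 kcal/mol; of the two the rule by the count of molecules lands nearer.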